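In `CC(=O)[C:9]#[N+:4][O-:7]` an acetyl group sits on C9, and C9 is triply bonded to N4, which carries the positive formal charge, while O7 on N4 carries the negative one. In `CC[C:5](C(F)(F)F)=[O:1]` C5 bears an ethyl group and a trifluoromethyl group and is doubly bonded to O1. The drawn step joins these two molecules: `CC(=O)[C:9]#[N+:4][O-:7].CC[C:5](C(F)(F)F)=[O:1]>>CC[C@@:5]1(C(F)(F)F)[O:7][N:4]=[C:9](C(C)=O)[O:1]1`.

As drawn, from left to right, this step is a 1,3-dipolar cycloaddition of a nitrile oxide to a carbonyl group.

Which bonds change as drawn? Two bonds form, C9-O1 and O7-C5. O1-C5 drops to a single bond. C9-N4, triple on the left, is drawn double on the right. The product has a ring of five atoms, C5, O7, N4, C9 and O1, and it carries no formal charges. The acetyl group stays on C9, and the ethyl and trifluoromethyl groups stay on C5.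

How high is the barrier to this change? From which starting point is it counted, and what does the level of theory do to it?

The height comes first. Here the level is ωB97M-V/def2-TZVP//B3LYP-D3(BJ)/def2-SVP in the gas phase, energies are told in electronic energy and a barrier is measured from the separated molecules, save where something else is named. The calculation gives the step a 9.6 kcal/mol barrier at ωB97M-V/def2-TZVP//B3LYP-D3(BJ)/def2-SVP in the gas phase, in electronic energy, above the separated molecules.

Which other starting point is there? The two partners also form a complex, a minimum at the reactant end of the path. The same saddle point then carries a 16.0 kcal/mol barrier at ωB97M-V/def2-TZVP//B3LYP-D3(BJ)/def2-SVP in the gas phase, in electronic energy, above the complex of the two partners. The distance between the two zeros can also be read at the level of the geometry. Counted from the complex of the two partners the barrier in electronic energy at B3LYP-D3(BJ)/def2-SVP in the gas phase is 8.6 kcal/mol higher than counted from the separated molecules. The depth of the complex is no sharp number here: in a double-zeta basis close partners borrow each other's basis functions, and that lowers both the complex and the transition state by a few kcal/mol against the separated molecules.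

What does the level do, with the structures left as they are? One saddle point and its minima go through four levels. The barrier in electronic energy above the separated molecules in the gas phase, always with the saddle point and the minima on both sides as optimised at B3LYP-D3(BJ)/def2-SVP, comes to 7.0 kcal/mol at B3LYP-D3(BJ)/def2-SVP, 8.3 kcal/mol at M06-2X/6-31G(d), 13.1 kcal/mol at M06-2X/def2-TZVP and 9.6 kcal/mol at ωB97M-V/def2-TZVP. Each shift is then taken against the level of the geometry. Going from B3LYP-D3(BJ)/def2-SVP to M06-2X/6-31G(d)//B3LYP-D3(BJ)/def2-SVP, in electronic energy in the gas phase, raises the barrier, counted from the separated molecules, by 1.3 kcal/mol. Going from B3LYP-D3(BJ)/def2-SVP to M06-2X/def2-TZVP//B3LYP-D3(BJ)/def2-SVP, in electronic energy in the gas phase, raises the barrier, counted from the separated molecules, by 6.1 kcal/mol.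

Where does the step lead? The answer lies in the two ends of the path. The step has a -23.4 kcal/mol reaction energy at B3LYP-D3(BJ)/def2-SVP in the gas phase, in electronic energy, between the minima at the two ends of the path. The step shows a -32.5 kcal/mol reaction energy at ωB97M-V/def2-TZVP//B3LYP-D3(BJ)/def2-SVP in the gas phase, in electronic energy, between the minima at the two ends of the path.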